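`C[Si](C)(C)O[C:5]([S:8][CH2:1][CH:3]=[CH2:6])=[CH2:7]`

Both reactants carry the same chain of six reacting atoms: the methylene carbon C7 is double-bonded to C5, C5 is bonded to S8, S8 to the methylene carbon C1, C1 to C3, and C3 is double-bonded to the terminal carbon C6. What differs is the one group on C5. In `[CH2:6]=[CH:3][CH2:1][S:8][C:5](=[CH2:7])O[Si](C)(C)C` it is a trimethylsiloxy group, joined to C5 through its oxygen; in `C=CCSC(=C)C(C)(C)C` it is a tert-butyl group, joined through its central carbon.

Which bonds does that group touch? In both members C7-C6 forms and S8-C1 breaks, with the reacting atoms in a chair ring of six atoms at the transition state. C5 belongs to that ring, and neither of those two bonds ends on it. C7-C5 drops to a single bond and C5-S8 rises to a double bond. The group sits on an atom that changes bond orders alone, next to both C7 and S8.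

What should a group in that position do to the barrier? The forecaster reasoned that C5 would move from an alkene carbon toward a thiocarbonyl carbon during the shift. It reasoned that the oxygen lone pair of the trimethylsiloxy group could push electron density into the pi system and help at every stage of that change. The forecaster judged that the tert-butyl group would offer only weak donation. The forecaster concluded that the trimethylsiloxy member would have the lower barrier, and it guessed a definite size for the gap.

Unless something else is named, an energy here is an electronic energy at ωB97M-V/def2-TZVP on geometries from B3LYP-D3(BJ)/def2-SVP in the gas phase, and a barrier is counted from the reactant at its lowest located minimum. As to the ordering of the two members, the blind forecast that the trimethylsiloxy member would have the lower barrier holds: the barrier in electronic energy above the reactant at its lowest located minimum at ωB97M-V/def2-TZVP//B3LYP-D3(BJ)/def2-SVP in the gas phase for the tert-butyl member, 25.9 kcal/mol, is higher than that for the trimethylsiloxy member, 22.3 kcal/mol. The blind forecast of 5.0 kcal/mol for the gap by which the trimethylsiloxy member would lie below the other, both barriers taken in electronic energy above the reactant at its lowest located minimum at ωB97M-V/def2-TZVP//B3LYP-D3(BJ)/def2-SVP in the gas phase, came out 1.4 kcal/mol too large, which counts as a hit. From one member to the other, the barrier in electronic energy above the reactant at its lowest located minimum at ωB97M-V/def2-TZVP//B3LYP-D3(BJ)/def2-SVP in the gas phase of the trimethylsiloxy member lies 3.6 kcal/mol below that of the tert-butyl member.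

How do the bonds stand at each transition state? Bond orders are Wiberg bond orders in the IAO basis, at B3LYP-D3(BJ)/def2-SVP. The group stands on C5, and C7 is its neighbour on the side of the new bond. The bond to ask about is C7-C6. The share of its change in bond order that C7-C6 has made at the transition state of the trimethylsiloxy member, 36%, is smaller than that at the transition state of the tert-butyl member, 43%. S8 is the neighbour of C5 on the other side. For S8-C1, the bond that breaks, the share of its change in bond order that S8-C1 has made at the transition state of the trimethylsiloxy member, 47%, is smaller than that at the transition state of the tert-butyl member, 53%.

The two bonds can also be read as a pair. The mean share of their change in bond order that the two forming and breaking bonds have made at the transition state of the trimethylsiloxy member, 42%, is smaller than that at the transition state of the tert-butyl member, 48%. How evenly do they change within each member? The synchronicity at the transition state of the tert-butyl member, 0.89, and that at the transition state of the trimethylsiloxy member, 0.86, are about the same.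

And where on the path does each transition state stand? The transition state is central in both members.

Where does each step end? C1-C3 rises to a double bond and C3-C6 drops to a single bond, leaving C5 double-bonded to S8 and a chain that ends in the methylene carbon C1. The reaction energy in electronic energy between the separate, relaxed molecules of the two sides at ωB97M-V/def2-TZVP//B3LYP-D3(BJ)/def2-SVP in the gas phase for the trimethylsiloxy member, -15.6 kcal/mol, is lower than that for the tert-butyl member, -4.3 kcal/mol.

A final question is how the two barriers stand at the level used for the geometries. The barrier in electronic energy above the reactant at its lowest located minimum at B3LYP-D3(BJ)/def2-SVP in the gas phase for the tert-butyl member, 18.9 kcal/mol, is higher than that for the trimethylsiloxy member, 15.3 kcal/mol.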